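`F[C:1]1=[C:3](c2ccc(Br)cc2)[O:7][C:9](=[O:5])[C:10]1=[O:8]`

C1 bears the fluorine, and C3 bears the bromophenyl group. C1 is double-bonded to C3, and C3 is bonded to O7. C9 carries O5 as a carbonyl oxygen and stands between O7 and C10. C10 carries O8 as a second carbonyl oxygen and is joined to C1. The ring of `O=C1OC(c2ccc(Br)cc2)=C(F)C1=O` has five atoms.

The step as drawn is `F[C:1]1=[C:3](c2ccc(Br)cc2)[O:7][C:9](=[O:5])[C:10]1=[O:8]>>[O+:5]#[C-:9].F[C:1]([C:3](c1ccc(Br)cc1)=[O:7])=[C:10]=[O:8]`. The step drawn here, read from left to right, is a loss of carbon monoxide from a furan-2,3-dione to an alpha-oxoketene. O7-C9 and C9-C10 break, so C9 leaves with O5. O7-C3 rises to a double bond, C1-C3 drops to a single bond, C10-C1 rises to a double bond, and C9-O5 rises to a triple bond.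

The forecaster reasoned that O7-C9 would lengthen first. It argued that stretching this bond would push electron density onto O7 and leave a centre at C9 that O5 could stabilise. It reasoned that stretching C9-C10 would leave a poorly stabilised charge on C10. C9-C10 should let go only then. The forecaster expected a single stage through one transition state, with no intermediate. The transition state should lie roughly midway between reactant and product. The forecaster reasoned that the stability of the expelled carbon monoxide should hold the barrier down.

Now to the calculation. The setting, unless another is named: electronic energy, B3LYP-D3(BJ)/def2-SVP, the gas phase, with a barrier measured from the minimum at the reactant end of the path. By bond order is meant the Wiberg bond order in the IAO basis, by charge the IAO charge.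

Take O7-C9 and C9-C10 on the climb: the point at 24% of the stretch of the path in which the bonds change has an electronic energy at B3LYP-D3(BJ)/def2-SVP in the gas phase of 24.5 kcal/mol above the minimum at the reactant end of the path, with 1.84 Å for O7-C9 (bond order 0.50), 1.74 Å for C9-C10 (0.72).

Do the two breaking bonds change at once or in turn? The blind forecast that O7-C9 would change before C9-C10 along the path holds: along the path C9-C10 lags behind O7-C9. O7-C9 has made half of its change by 24% of the stretch of the path in which the bonds change, and C9-C10 has made half of its change by 44% of that stretch.

Where does the transition state lie? The transition state comes at 62% of that stretch. The blind forecast that the transition state would be central does not hold: early or late is judged here by the bond orders: on average the two breaking bonds have come 80% of their way at the transition state (early under 40%, late over 60%), which makes it late; the place on the way, in per cent of the stretch, is a second measure.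

Now the shape of the path. The blind forecast that the path would run in one stage does not hold: the path runs in two stages through a single transition state, with no minimum between them.

How high is the barrier? The calculation gives a barrier of 33.2 kcal/mol at ωB97M-V/def2-TZVP//B3LYP-D3(BJ)/def2-SVP in the gas phase, in electronic energy, above the minimum at the reactant end of the path. Beside it stands a barrier of 35.8 kcal/mol at B3LYP-D3(BJ)/def2-SVP in the gas phase, in electronic energy, above the minimum at the reactant end of the path. The blind forecast of 33.0 kcal/mol for the barrier in electronic energy above the minimum at the reactant end of the path at B3LYP-D3(BJ)/def2-SVP in the gas phase turned out 2.8 kcal/mol too low.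

Back to O7-C9 and C9-C10: the point at 98% of the stretch of the path in which the bonds change has an electronic energy at B3LYP-D3(BJ)/def2-SVP in the gas phase of 33.7 kcal/mol above the minimum at the reactant end of the path, with 2.51 Å for O7-C9 (bond order 0.07), 2.71 Å for C9-C10 (0.05). The path goes on beyond the point at 98% of that stretch: the energy there is still 5.6 kcal/mol above the minimum at the product end of the path. The calculation finds a 28.1 kcal/mol reaction energy at B3LYP-D3(BJ)/def2-SVP in the gas phase, in electronic energy, between the minima at the two ends of the path.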